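Bonds to track by label, on the reaction as drawn: `[H]/N=[C:1](/C)[NH2:7].C[C:9](N)=[O:4]>>[H]/N=[C:1](/C)[O:4][C:9](C)(N)[NH2:7]`. In this step, as in every member of its class, a carbon-nitrogen bond forms, a carbon-oxygen bond forms, a carbon-nitrogen bond breaks and a carbon-oxygen double bond becomes a single bond; the members are steps that start from two molecules, all from a public data set and recomputed here. Membership goes by the changing bonds and by which of them share an atom, not by what else the molecules bear; the largest member has 10 non-hydrogen atoms.

By label: C9-N7 is a new bond, O4-C1 is a new bond, C1-N7 breaks, and C9-O4 drops to a single bond. The first molecule is acetamidine. Its C1 carries a methyl group, an imine nitrogen with one hydrogen on it, and the amino nitrogen N7, which has two hydrogens and is joined to C1 by a single bond. The second molecule is acetamide. Its C9 carries a methyl group, an amino group of its own, and O4, joined to C9 by a double bond; O4 has no other neighbour. Neither molecule has a ring as drawn. At the saddle point the reacting atoms C1, N7, C9 and O4 form a ring of four atoms. New in the product is the oxygen bridge: O4 now links C1 and C9 through two single bonds. C1 bears O4 in place of N7, beside its methyl group and its imine nitrogen. C9 now has four single bonds, to its methyl group, to O4 and to two amino groups, one of which is N7.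

B3LYP-D3(BJ)/def2-SVP for energies, geometries and harmonic frequencies alike, ideal gases at 298.15 K and 1 atm each; in this class two molecules meet at the saddle point, and barriers count from the separated molecules. Zero-point energy, thermal enthalpy and entropy all change on the way up; the first two changes, and minus the temperature times the third, make the electronic barrier a free energy of activation. For this step the calculation gives 53.5 kcal/mol in electronic energy and 68.7 kcal/mol in free energy: its correction is +15.2 kcal/mol. At the saddle point the two partners travel and tumble as one body; the free motion that is lost shows in the entropy term, +15.0 kcal/mol by itself. In the 120 steps counted for this class the median correction is +14.0 kcal/mol, four in five from +11.8 kcal/mol to +15.4 kcal/mol; this step's correction lies inside that range. An estimate for a further step of the class: its electronic barrier and 14.0 kcal/mol on top, give or take 2.2 kcal/mol; at least four counted steps in five bear that out. The rule's answer for this step is 67.5 kcal/mol, the calculated barrier 68.7 kcal/mol; they part by 1.2 kcal/mol: inside the margin.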